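`CO[C:4]1([OH:2])C[CH:9]1O.[O:3]=[CH2:5]`

The bonds to be made and broken, C9-C5 and O3-H2 on one side and C9-C4 and O2-H2 on the other, are read off the labelled reaction `CO[C:4]1([OH:2])C[CH:9]1O.[O:3]=[CH2:5]>>CO[C:4](C[CH:9](O)[CH2:5][OH:3])=[O:2]`. In this step a carbon-carbon bond forms, a hydrogen-oxygen bond forms, a carbon-carbon bond breaks, a hydrogen-oxygen bond breaks, a carbon-oxygen single bond becomes a double bond and a carbon-oxygen double bond becomes a single bond; the steps of its class, steps that start from two molecules, taken from a public data set and computed anew, all share this pattern of bonds between the same elements. In the steps of one class the same bonds change and the same ones share an atom; the members have at most 10 non-hydrogen atoms. One reactant is a cyclopropane whose three ring carbons are C4, C9 and an unlabelled methylene. C4 bears a methoxy group and the hydroxyl group O2-H2, and C9 bears one hydrogen and another hydroxyl group. The other reactant is formaldehyde, with C5 double-bonded to O3 and carrying two hydrogens. The new bond C9-C5 joins formaldehyde to the ring, and the loss of C9-C4 opens it. C4-O2 rises to a double bond and C5-O3 drops to a single bond. At the saddle point the reacting atoms C4, O2, H2, O3, C5 and C9 form a ring of six atoms. The product is an open-chain methyl ester: C4 now bears the carbonyl oxygen O2, the methoxy group and the methylene; C9 bears a hydroxyl group, one hydrogen, that methylene and C5; and C5 carries two hydrogens and the hydroxyl group O3-H2. Gas phase, electronic energies, barriers from the separated molecules; the geometries come from B3LYP-D3(BJ)/def2-SVP. At B3LYP-D3(BJ)/def2-SVP this step's barrier is 9.7 kcal/mol, at ωB97M-V/def2-TZVP 17.4 kcal/mol: a move by +7.7 kcal/mol. In its class, 119 steps computed alike, the same change comes to +9.9 kcal/mol in the median and to between +7.4 kcal/mol and +12.7 kcal/mol in eight of ten: this step lies inside that span. For a next step of this class computed alike, add the class's median to its barrier at B3LYP-D3(BJ)/def2-SVP and allow 2.8 kcal/mol either way for the barrier at ωB97M-V/def2-TZVP: of the steps counted, eight of ten or more bear that out. This step's own barriers, 9.7 kcal/mol at B3LYP-D3(BJ)/def2-SVP and 17.4 kcal/mol at ωB97M-V/def2-TZVP, differ by 7.7 kcal/mol; with the median added the sum reads 19.6 kcal/mol and misses by 2.2 kcal/mol: within the allowance. This step is one of the 119 steps counted.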